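What stands on the reacting atoms, as drawn? The tert-butoxy member is `[CH2:9]=[NH+:7][CH2-:3].CC(C)(C)O/[CH:1]=[CH:6]\C>>CC(C)(C)O[C@H:1]1[CH2:3][NH:7][CH2:9][C@H:6]1C`, and the dimethoxymethyl member is `[CH2:9]=[NH+:7][CH2-:3].COC(OC)/[CH:1]=[CH:6]\C>>COC(OC)[C@H:1]1[CH2:3][NH:7][CH2:9][C@H:6]1C`. In each, C9-C6 and C3-C1 form and a ring of five atoms closes. C6 carries a methyl group in both members. The one change sits on C1, an atom that gains a bond. In the tert-butoxy member an oxygen is bonded directly to C1. In the dimethoxymethyl member C1 carries a saturated carbon, and the two oxygens are bonded to that carbon.

What should such a change do to the barrier? The forecaster reasoned that the electron-rich three-atom partner would react best with an alkene having a low-lying vacant orbital. It expected the oxygen lone pair on C1 to feed into the double bond and lift that orbital. The forecaster argued that this conjugation would also have to be given up on the way to the transition state. No such donation was expected in the dimethoxymethyl member. Its two oxygens should withdraw mildly through the saturated carbon. The forecaster concluded that the dimethoxymethyl alkene would have the lower barrier, and it guessed a size for the gap.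

Unless something else is named, an energy here is an electronic energy at ωB97M-V/def2-TZVP on geometries from B3LYP-D3(BJ)/def2-SVP in the gas phase and a barrier is counted from the separated molecules. On the direction of the effect, the blind forecast that the dimethoxymethyl member would have the lower barrier holds: the barrier in electronic energy above the separated molecules at ωB97M-V/def2-TZVP//B3LYP-D3(BJ)/def2-SVP in the gas phase for the tert-butoxy member, 3.9 kcal/mol, is higher than that for the dimethoxymethyl member, 0.9 kcal/mol. The blind forecast of 3.0 kcal/mol for the gap by which the dimethoxymethyl member would lie below the other, both barriers taken in electronic energy above the separated molecules at ωB97M-V/def2-TZVP//B3LYP-D3(BJ)/def2-SVP in the gas phase, came out exactly right, which counts as a hit. The barrier in electronic energy above the separated molecules at ωB97M-V/def2-TZVP//B3LYP-D3(BJ)/def2-SVP in the gas phase of the tert-butoxy member lies 3.0 kcal/mol above that of the dimethoxymethyl member.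

How far has each new bond come at the transition state? By bond order is meant the Wiberg bond order in the IAO basis, at B3LYP-D3(BJ)/def2-SVP. The change sits on C1. The bond to ask about next is C3-C1: the share of its change in bond order that C3-C1 has made at the transition state of the dimethoxymethyl member, 20%, is smaller than that at the transition state of the tert-butoxy member, 26%. At C6, the atom with the methyl group, the share of its change in bond order that C9-C6 has made at the transition state of the dimethoxymethyl member, 21%, is smaller than that at the transition state of the tert-butoxy member, 28%. Over the pair, the mean share of their change in bond order that the two forming bonds have made at the transition state of the dimethoxymethyl member, 20%, is smaller than that at the transition state of the tert-butoxy member, 27%.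

Does either bond run ahead within a member? C9-C6 and C3-C1 are about equally far along at the transition state of the tert-butoxy member, and at the transition state of the dimethoxymethyl member, C9-C6 and C3-C1 are about equally far along. How evenly do the two bonds change? The synchronicity at the transition state of the dimethoxymethyl member, 0.98, and that at the transition state of the tert-butoxy member, 0.96, are about the same. Where on the path do these structures stand? The transition state is early in both members.

And where does the step end? The reaction energy in electronic energy between the separate, relaxed molecules of the two sides at ωB97M-V/def2-TZVP//B3LYP-D3(BJ)/def2-SVP in the gas phase for the dimethoxymethyl member, -72.9 kcal/mol, is lower than that for the tert-butoxy member, -69.9 kcal/mol.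

What about the energies taken with the method that made the geometries? The barrier in electronic energy above the separated molecules at B3LYP-D3(BJ)/def2-SVP in the gas phase for the dimethoxymethyl member, -1.1 kcal/mol, is lower than that for the tert-butoxy member, 1.4 kcal/mol.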